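Which way round does this alkyne add to this nitrone, and how high is the barrier each way?

Let us begin with the drawing, `CC/[N+:2]([O-:4])=[CH:9]/c1ccccc1.C[C:5]#[CH:3]>>CC[N:2]1[O:4][CH:3]=[C:5](C)[C@@H:9]1c1ccccc1`. Take `CC/[N+:2]([O-:4])=[CH:9]/c1ccccc1` to start with. Its nitrogen N2 carries an ethyl group and the oxygen O4. N2 is also double-bonded to C9, and C9 bears a phenyl group and a hydrogen. Now look at `C[C:5]#[CH:3]`. Its triple bond joins C5, which bears the methyl group, to C3, which bears a hydrogen. The two reacting ends of the nitrone are O4 and C9: one atom with no group on it, and one with a phenyl group. The two ends of the alkyne are also unlike: one with a methyl group, and one with a hydrogen. That leaves two ways to join them.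

Here is the fork. On the substituted carbon at carbon path, C9-C5 and O4-C3 form, and the product is `CC[N:2]1[O:4][CH:3]=[C:5](C)[C@@H:9]1c1ccccc1`. On the substituted carbon at oxygen path, C9-C3 and O4-C5 form, and the product is `CC[N:2]1[O:4][C:5](C)=[CH:3][C@H:9]1c1ccccc1`. Each path forms two bonds and closes a ring of five atoms: N2, O4, C3, C5 and C9. On both, C9-N2 drops to a single bond and C3-C5 drops to a double bond. The ring from the substituted carbon at carbon path has C5 next to C9, and the ring from the other path has C5 next to O4.

What would one expect from these structures alone? The forecaster reasoned that joining C9 to C5 would bring two substituted centres against each other. It thought that the contact of phenyl and methyl would cost real energy. It judged that a methyl group beside the small oxygen O4 would cost almost nothing. The forecaster argued that the methyl group would raise the filled orbital of the alkyne and put its larger lobe on C3. It reasoned that the empty orbital of the nitrone would have its larger lobe on C9, and that the best overlap would pair C9 with C3. The forecaster expected that the substituted carbon at oxygen path would have the lower barrier, and it guessed a size for the gap.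

Unless something else is named, an energy here is an electronic energy at ωB97M-V/def2-TZVP on geometries from B3LYP-D3(BJ)/def2-SVP in the gas phase and a barrier is counted from the separated molecules. The order of the two barriers: the blind forecast that the substituted carbon at oxygen path would have the lower barrier holds: the barrier in electronic energy above the separated molecules at ωB97M-V/def2-TZVP//B3LYP-D3(BJ)/def2-SVP in the gas phase on the substituted carbon at carbon path, 19.3 kcal/mol, is higher than that on the substituted carbon at oxygen path, 17.5 kcal/mol. As for the size of the gap, the blind forecast of 2.5 kcal/mol for the gap by which the substituted carbon at oxygen path would lie below the other, both barriers taken in electronic energy above the separated molecules at ωB97M-V/def2-TZVP//B3LYP-D3(BJ)/def2-SVP in the gas phase, came out 0.7 kcal/mol too large, which counts as a hit.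

Put the two paths side by side. The substituted carbon at oxygen path is favoured over the substituted carbon at carbon path, of the paths computed: the barrier in electronic energy above the separated molecules at ωB97M-V/def2-TZVP//B3LYP-D3(BJ)/def2-SVP in the gas phase of the substituted carbon at oxygen path lies 1.8 kcal/mol below that of the substituted carbon at carbon path.

Next we walk each path to its saddle point, where the reacting atoms form a ring of five atoms. To measure how the bonds have come along we need a yardstick: bond orders are Wiberg bond orders in the IAO basis, at B3LYP-D3(BJ)/def2-SVP. Take the substituted carbon at carbon path. C9-C5 has covered 33% of the way to its product bond order at the transition state of the substituted carbon at carbon path, and O4-C3 has covered 34% of the way to its product bond order. Read as a pair, at the transition state of the substituted carbon at carbon path, O4-C3 and C9-C5 are about equally far along.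

Now the substituted carbon at oxygen path, where C9-C3 and O4-C5 are the bonds to follow. C9-C3 has covered 37% of the way to its product bond order at the transition state of the substituted carbon at oxygen path, and O4-C5 has covered 30% of the way to its product bond order.

Do the two saddle points differ in how much bond making they have done? The mean share of their change in bond order that the two forming bonds have made at the transition state of the substituted carbon at carbon path, 33%, and that at the transition state of the substituted carbon at oxygen path, 34%, are about the same. How evenly do the two bonds move on each path? The synchronicity at the transition state of the substituted carbon at carbon path, 0.99, is larger than that at the transition state of the substituted carbon at oxygen path, 0.90. And where do the saddle points stand on the way from reactants to products? The transition state is early in both paths.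

What of the end of each path, once the ring has closed? The reaction energy in electronic energy between the separate, relaxed molecules of the two sides at ωB97M-V/def2-TZVP//B3LYP-D3(BJ)/def2-SVP in the gas phase on the substituted carbon at oxygen path, -46.7 kcal/mol, is lower than that on the substituted carbon at carbon path, -44.2 kcal/mol. One last pair of barriers remains to be set beside these. The barrier in electronic energy above the separated molecules at B3LYP-D3(BJ)/def2-SVP in the gas phase on the substituted carbon at oxygen path, 13.5 kcal/mol, is lower than that on the substituted carbon at carbon path, 15.2 kcal/mol.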